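I put both on the page: `C/[CH:4]=[C:1](\C)[C:15]#[C:10][NH2:3]>>C[CH:4]1[C:15]([C-:10]=[NH2+:3])=[C:1]1C` is the first reaction and `O[C:13](CO[CH:12](O)[OH:7])=[O:2]>>O[CH:13](CO[C:12](O)=[O:7])[OH:2]` is the second reaction. Each arrow has one molecule on its left and one on its right. I take them in turn and commit to each reading in order.

The first reaction starts from an open chain. I walk along it from the left. A methyl group sits on C4, and C4 also carries one hydrogen. C4 is double-bonded to C1. C1 carries a second methyl group and runs on to C15. C15 and C10 share a triple bond. C10 ends the chain with an amino group, and the nitrogen of that group is N3. So the molecule is an alkene and an alkyne in a row, with the amino group directly on the alkyne carbon. It has no ring and no formal charge.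

Now the right side. C4-C15 forms, and it is the one new bond of the reaction. That closes a three-membered ring of C1, C4 and C15. No bond breaks on this drawing. Four other bonds change their order. C1-C4 drops to a single bond. C1-C15 rises to a double bond, so the double bond has moved to the neighbouring edge of the new ring. C15-C10 drops to a single bond. N3-C10 rises to a double bond. The two methyl groups stay where they were, on C4 and C1. The hydrogen on C4 stays too, and N3 keeps both of its hydrogens.

What is there at the end that was not there at the start? A small ring that holds a double bond, with a side chain of two atoms on it, C10 and N3. The drawing gives that side chain formal charges: minus on C10, plus on N3. C10 carries no hydrogen and has two neighbours, C15 and N3. The saddle point has three of the five named atoms in a ring, and a bond that changes lies outside it.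

The level is ωB97M-V/def2-TZVP on geometries from B3LYP-D3(BJ)/def2-SVP in the gas phase throughout; each barrier is counted from the minimum at the reactant end of the path. Temperature 298.15 K; zero-point and thermal terms from a frequency calculation at B3LYP-D3(BJ)/def2-SVP. The barrier of the first reaction, kind by kind, in kcal/mol: 48.7 (electronic energy), 47.5 (with zero-point energy), 47.0 (enthalpy), 48.0 (free energy, harmonic, 1 atm), 48.0 (free energy, low modes after Grimme, 1 M).

The second reaction starts from a chain of its own, and I walk along it the same way. C13 is the carbon of a carboxylic acid group: it carries a hydroxyl group and the carbonyl oxygen O2. C13 is tied to a methylene group, the methylene group to an ether oxygen, and the ether oxygen to C12. C12 carries H12, a hydroxyl group with no label, and a second hydroxyl group, which is O7 with its hydrogen H7. So the molecule has an acid at one end and, at the other, a carbon with three oxygens and one hydrogen.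

Now I follow the hydrogens. C12-H12 breaks. O7-H7 breaks. Both hydrogens land at the acid end. C13-H12 forms. O2-H7 forms. That makes two bonds that form and two that break. Then the oxygens answer. C12-O7 rises to a double bond. C13-O2 drops to a single bond. The carbonyl group has changed ends: O2 is the carbonyl oxygen on the left of the arrow, and O7 is the carbonyl oxygen on the right. The methylene group and the ether oxygen take no part in the bond changes. The saddle point has the reacting atoms in a ring of six atoms. I count them off the changing bonds: C12, H12, C13, O2, H7, O7.

What is new at the end? A carbon with two hydroxyl groups and one hydrogen stands where the acid stood. A carbonyl carbon with three oxygens stands where the carbon with its hydrogen stood.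

The second reaction's barrier in kcal/mol: electronic energy 46.5; with zero-point energy 42.2; enthalpy 41.4; free energy (harmonic, 1 atm) 43.6; free energy (low modes after Grimme, 1 M) 43.2. Moving the standard state from 1 atm to 1 M leaves both free-energy barriers as they are: in each reaction one species goes in and one saddle point comes out. The low modes' treatment after Grimme moves the first reaction's barrier by about -0.1 and the second's by about -0.5 kcal/mol in the last step, apart from the standard state.

Back to the two drawings, read side by side. The molecule of the first reaction holds six carbons and one nitrogen. The molecule of the second reaction holds three carbons and five oxygens. The first reaction builds a ring out of an open chain. The second reaction starts open and ends open. The first reaction leaves formal charges on its product, and the second reaction leaves none. In each reaction a double bond shifts: in the first between neighbouring carbon-carbon edges, in the second from one oxygen to another at the far end of the chain.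

I count the bonds to hydrogen on the left of each arrow. The molecule of the first reaction has nine: three on each methyl group, one on the alkene carbon, two on the nitrogen. The molecule of the second reaction has six: two on the methylene group, one on the carbon that gives up a hydrogen, three in the hydroxyl groups. I line up the changing bonds of the two drawings: one or more of the bonds that form or break in the second reaction end at a hydrogen atom, in the first reaction none does; both start from one molecule and end as one; the two are paired because their electronic barriers lie within 5.0 kcal/mol, their heavy atoms within three, they share no molecule and are not of one class. The first reaction's barrier is the higher in both: by 2.2 kcal/mol in electronic energy and by 4.8 kcal/mol in free energy (low modes after Grimme, 1 M), a gap wider by 2.6 kcal/mol. Step by step, the first reaction's barrier less the second's changes by +3.1 with zero-point energy, by +0.3 on the way to enthalpy, by -1.2 on the way to free energy and by +0.4 kcal/mol in the last step: together +2.6 kcal/mol, from +2.2 kcal/mol in electronic energy to +4.8 kcal/mol in free energy (low modes after Grimme, 1 M); a plus raises the first reaction's barrier against the second's. Of the four steps zero-point energy moves the gap most; among pairs of this kind (a hydrogen at the changing bonds in one reaction alone; both from one molecule to one) drawn as this one is, computed alike, in which one step leads at all, it is that step in 74 of every 100; what zero-point energy gives, the step to free energy takes back in part. Zero-point energy shifts the second reaction's barrier by -4.3 and the first reaction's by -1.2 kcal/mol; 3.1 kcal/mol lies between the two steps, and the lower one is the second reaction's.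

C12-H12 sits in the second reaction at the chain end opposite the acid group, on the carbon that bears the hydroxyl groups. The first reaction has nine modes above 2,500 cm-1 in the reactant and nine at the saddle point; the second has six and four; in both the first count equals the number of bonds to hydrogen atoms; in the second reaction two bonds to hydrogen break, C12-H12 and O7-H7, and two such modes are missing at the saddle point; in the first reaction none breaks and none is missing. With the stretches of the bonds to hydrogen on one side and everything else on the other, the first reaction's zero-point step has -0.2 from the modes above 2,500 cm-1 and -1.0 kcal/mol from all other modes together, the second's -9.2 and +4.9 kcal/mol: the part of the modes above 2,500 cm-1 is the lower in the second reaction, by 9.0 kcal/mol. Two hydrogens travel in the second reaction, and the first reaction leaves each of its hydrogens on the atom that carries it in the drawing: in this pair, as in 79 of 100 of its kind, the lower zero-point step is that of the reaction with a hydrogen among the atoms whose bonds form or break; here every pair of the kind is counted, whichever step leads, and only the two zero-point steps are compared. The modes above 2,500 cm-1 are the stretches of the bonds to hydrogen; in the second reaction the two bonds to hydrogen that break have no such stretch at the saddle point, and these stretches' zero-point energy comes off the barrier; the modes above 2,500 cm-1 put 9.0 kcal/mol between the two zero-point steps, and all other modes together take back 5.9 kcal/mol of it.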